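`COC(=O)c1cccc([C:7]#[N+:1][S-:6])c1.[CH:2]#[CH:8]>>COC(=O)c1cccc(-[c:7]2[n:1][s:6][cH:8][cH:2]2)c1`

`CC(=O)Oc1cccc([C:7]#[N+:1][S-:6])c1.[CH:2]#[CH:8]>>CC(=O)Oc1cccc(-[c:7]2[n:1][s:6][cH:8][cH:2]2)c1`

One class holds both reactions shown: taken from left to right as drawn, either one is a 1,3-dipolar cycloaddition of a nitrile sulfide to an alkyne.

The methoxycarbonyl member and the acetoxy member share their working parts. On the left-hand side of each stand two molecules. One is acetylene, with its carbons labelled C2 and C8. The other is a substituted benzene ring carrying a straight chain of three atoms: C7 on the ring, then N1, then S6 at the end, with a formal plus charge on N1 and a formal minus charge on S6. On the right-hand side of each stands one molecule, with a new five-membered ring attached to the benzene ring. Walk round the new ring and you meet C7, N1, S6, C8 and C2, then C7 again. The right-hand side has two bonds that the left-hand side lacks: C7-C2 forms and S6-C8 forms. C7-N1 and C2-C8 are drawn as triple bonds on the left; on the right, each is a bond of the new ring. The formal charges on N1 and S6 are gone. The one group changed is the substituent on the benzene ring. In the methoxycarbonyl member, it is joined to the ring through its carbonyl carbon; in the acetoxy member, through an oxygen. One ring carbon separates the carbon bearing this group from the carbon bearing C7. The group is on no atom whose bonds change and next to none. It sits further off, at that same ring position on both sides of each reaction.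

Two reaction energies within 1.0 kcal/mol of each other are too close to call; otherwise the more negative one is named as the lower; the four reaction energies are electronic energies, computed for the gas phase; a reaction energy is, for both members, the difference between the separate, relaxed molecules of the two sides, left-hand side subtracted from right-hand side; structures are not part of the comparison: reactants and products are those optimised at B3LYP-D3(BJ)/def2-SVP for both levels.

The reaction energies at B3LYP-D3(BJ)/def2-SVP are -83.6 kcal/mol (the methoxycarbonyl member) and -83.5 kcal/mol (the acetoxy member): a difference of 0.1 kcal/mol, too close to call.

The methoxycarbonyl member has a reaction energy of -89.5 kcal/mol at ωB97M-V/def2-TZVP, the acetoxy member one of -88.4 kcal/mol; the difference comes to 1.1 kcal/mol, and the lower value belongs to the methoxycarbonyl member.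

The acetoxy member's reaction energy less the methoxycarbonyl member's equals the energy of an exchange on paper, in which the acetoxy member's reaction runs forwards and the methoxycarbonyl member's backwards.

The shifts from B3LYP-D3(BJ)/def2-SVP to ωB97M-V/def2-TZVP are -5.9 kcal/mol (the methoxycarbonyl member) and -4.9 kcal/mol (the acetoxy member); the difference between the two changes by 1.0 kcal/mol, from +0.1 kcal/mol to +1.1 kcal/mol.

For this class the count runs over 363 pairs, which draw on 281 reactions: 0.5 kcal/mol is the median size of a difference's change, 6.6 kcal/mol that of a reaction energy's shift; in eight pairs out of ten the change is 1.1 kcal/mol or less; a lower member can be named at B3LYP-D3(BJ)/def2-SVP in 186 pairs: at ωB97M-V/def2-TZVP the same member is lower in 164, the other in 6, and the call is too close in 16; the pairs counted for the class include this pair.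

In the case of one more pair from this class, the difference at B3LYP-D3(BJ)/def2-SVP is kept as the estimate at ωB97M-V/def2-TZVP, with 1.1 kcal/mol either way covering eight cases out of ten; of the 186 ranked pairs the ranking survives in 164; single reaction energies are shifted at least twice as much, 6.6 kcal/mol against 0.5 kcal/mol in the median; the accuracy of either level is not what these counts test.

In this pair the difference changes by 1.0 kcal/mol, within the rule's 1.1 kcal/mol; at B3LYP-D3(BJ)/def2-SVP no lower member can be named, while at ωB97M-V/def2-TZVP the methoxycarbonyl member lies lower.

How often such an estimate holds was counted on some computed cases of the class; for further cases it may hold less often.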